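Which bonds must be made, and which lost, between the labelled atoms when `[N-:4]=[N+:6]=[O:3]` adds to `C[Si](C)(C)CC[C:5]#[CH:2]` to give `C[Si](C)(C)CC[c:5]1[n:4][n:6][o:3][cH:2]1`? The step drawn here, read from left to right, is a 1,3-dipolar cycloaddition of nitrous oxide to an alkyne.

Two bonds have to be made, O3-C2 and N4-C5, and no bond between labelled atoms has to be broken. On the left, O3-N6 and N6-N4 are drawn as double bonds and C2-C5 as a triple bond; on the right, all three are bonds of the ring. Nitrous oxide is an open chain of three atoms with N6 in the middle: N6 bears the positive formal charge, N4 bears the negative one, and O3 and N4 are the two ends, with no further atom attached. The alkyne is a terminal one: C2 bears one hydrogen, and C5 bears a chain of two methylene groups ending in a silicon atom with three methyl groups. The product is a five-membered ring with no formal charge, running C5, N4, N6, O3, C2 and back to C5. In it, O3 is bonded to the hydrogen-bearing carbon C2, and N4 to the chain-bearing carbon C5.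

Electronic energies in the gas phase are used throughout; reaction energies are differences between the separate, relaxed molecules of the two sides; one set of geometries, optimised at B3LYP-D3(BJ)/def2-SVP, serves both levels. At B3LYP/def2-SVP this step's reaction energy is -39.7 kcal/mol; at B3LYP-D3(BJ)/def2-SVP it is -46.0 kcal/mol: the reaction energy shifts by -6.3 kcal/mol. Over 56 counted steps of this class, the median shift is -5.3 kcal/mol and eight of ten fall between -6.6 kcal/mol and -4.1 kcal/mol; this step, one of those counted, lies inside that span. For a further step in this class, the class's rule gives its reaction energy at B3LYP-D3(BJ)/def2-SVP as the one at B3LYP/def2-SVP less 5.3 kcal/mol, with a margin of 1.3 kcal/mol (how far the span above reaches from its median); such a margin covers the move from one level to the other and says nothing of the error left at the second. Worked on this step, -39.7 kcal/mol less 5.3 kcal/mol makes -45.0 kcal/mol; at B3LYP-D3(BJ)/def2-SVP the calculation gives -46.0 kcal/mol; the difference, 1.0 kcal/mol, is inside the margin.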